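`CO[C:6]1=[C:1](OC)[C@H:7](OC(F)(F)F)[C:9]1=O`

A: One group changes and nothing else: the substituent on C7 is trifluoromethoxy in `COC1=C(OC)[C@H](OC(F)(F)F)C1=O` and cyclopropyl in `COC1=C(OC)[C@H](C2CC2)C1=O`.

B: Both molecules hold a four-membered ring with a carbonyl group and two methoxy groups. What happens to that ring?

A: It opens, in the trifluoromethoxy member as `CO[C:6]1=[C:1](OC)[C@H:7](OC(F)(F)F)[C:9]1=O>>CO[C:6](/[C:1](OC)=[CH:7]/OC(F)(F)F)=[C:9]=O`. The cyclopropyl member opens in the same way. C9-C7 breaks. C1-C7 rises to a double bond, C9-C6 rises to a double bond, and C6-C1 drops to a single bond.

B: Then the group sits on an atom that loses a bond. Three things are open. How high is the barrier with each group? How long is C9-C7 at each transition state? What charge does C7 carry there?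

A: Barrier first. Energies are given in electronic energy at ωB97M-V/def2-TZVP//B3LYP-D3(BJ)/def2-SVP in the gas phase and a barrier is counted from the minimum at the reactant end of the path, unless something else is named. Going from the cyclopropyl member to the trifluoromethoxy member raises the barrier in electronic energy above the minimum at the reactant end of the path at ωB97M-V/def2-TZVP//B3LYP-D3(BJ)/def2-SVP in the gas phase by 1.6 kcal/mol, from 29.8 kcal/mol to 31.4 kcal/mol.

B: Now the saddle points. The group stands on C7. The bond to ask about is C9-C7. How long is it in each member?

A: The optimised structures have C9-C7 at 2.26 Å at the transition state of the trifluoromethoxy member and C9-C7 at 2.23 Å at the transition state of the cyclopropyl member.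

B: And the charges on the two carbons of that bond? Start with the one that bears the group.

A: Here by bond order is meant the Wiberg bond order in the IAO basis, by charge the IAO charge, at B3LYP-D3(BJ)/def2-SVP. For the carbon that carries the substituent, the charge on C7 at the transition state of the trifluoromethoxy member, -0.06 e, is more positive than that at the transition state of the cyclopropyl member, -0.21 e.

B: And the carbonyl carbon at the other end?

A: The charge on C9 at the transition state of the cyclopropyl member, 0.33 e, and that at the transition state of the trifluoromethoxy member, 0.33 e, are about the same.

B: How far along the path does each saddle point sit?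

A: The transition state is late in both members.

B: Where does each member end up once the ring has opened?

A: The reaction energy in electronic energy between the minima at the two ends of the path at ωB97M-V/def2-TZVP//B3LYP-D3(BJ)/def2-SVP in the gas phase for the cyclopropyl member, 18.6 kcal/mol, is lower than that for the trifluoromethoxy member, 22.9 kcal/mol.

B: One more look: what are the two barriers with the energies from the geometry optimisations themselves?

A: The cyclopropyl member has a barrier for the cyclopropyl member of 25.3 kcal/mol in electronic energy above the minimum at the reactant end of the path at B3LYP-D3(BJ)/def2-SVP in the gas phase. The trifluoromethoxy member has a barrier for the trifluoromethoxy member of 27.1 kcal/mol in electronic energy above the minimum at the reactant end of the path at B3LYP-D3(BJ)/def2-SVP in the gas phase.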